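`O=[N+]([O-])c1ccc([C:5]#[N+:4][CH2-:9])cc1.c1coc([C:2]#[CH:8])n1>>O=[N+]([O-])c1ccc([C:5]2=[N:4][CH2:9][C:2](c3ncco3)=[CH:8]2)cc1`

`c1ccc([C:5]#[N+:4][CH2-:9])cc1.c1coc([C:2]#[CH:8])n1>>c1ccc([C:5]2=[N:4][CH2:9][C:2](c3ncco3)=[CH:8]2)cc1`

The pair shown is made of two reactions of a single class: each time, from left to right as drawn, a 1,3-dipolar cycloaddition of a nitrile ylide to an alkyne.

The single change between the two reactions is the group on C5: a 4-nitrophenyl group in the 4-nitrophenyl member, a phenyl group in the phenyl member. The left-hand side of each reaction holds two molecules. One is the nitrile ylide, with C5 triply bonded to N4, a positive formal charge on N4 and a negative formal charge on the methylene end C9. The other is the alkyne, whose triple bond joins C2 and C8, with an oxazole ring on C2 and a hydrogen on C8. The right-hand side of each reaction holds one molecule, in which a new ring of five atoms contains C5, N4, C9, C2 and C8. Two bonds form, C5-C8 and C9-C2, and the drawing shows no bond broken outright. C5-N4 and C8-C2, each triple on the left-hand side, are double bonds on the right-hand side. Both formal charges are gone. On each side of both reactions the varied group is bonded directly to C5, one of the atoms whose bonds change, through a ring carbon. The nitro group of the 4-nitrophenyl member stands further off, on the ring carbon opposite that point of attachment, on both sides of the reaction.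

Both reaction energies are defined alike: the difference between the separate, relaxed molecules of the two sides, with the left-hand side subtracted; the same structures, those optimised at B3LYP-D3(BJ)/def2-SVP, are used at both levels; which member has the lower, that is the more negative, reaction energy is said only for differences above 1.0 kcal/mol; gas phase and electronic energy are common to the four reaction energies.

The 4-nitrophenyl member's reaction energy at B3LYP-D3(BJ)/def2-SVP amounts to -100.7 kcal/mol, the phenyl member's to -100.1 kcal/mol; neither is named as the lower, since 0.6 kcal/mol is too close to call.

Taken at ωB97M-V/def2-TZVP, the reaction energy is -103.9 kcal/mol in the 4-nitrophenyl member's case and -102.7 kcal/mol in the phenyl member's: the 4-nitrophenyl member is lower in reaction energy by 1.2 kcal/mol.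

The difference, the phenyl member's reaction energy less the 4-nitrophenyl member's, is what a formal exchange would cost or give: the phenyl member's reaction forwards together with the 4-nitrophenyl member's backwards.

The step from B3LYP-D3(BJ)/def2-SVP to ωB97M-V/def2-TZVP changes the reaction energy of the 4-nitrophenyl member by -3.2 kcal/mol and that of the phenyl member by -2.6 kcal/mol; the difference was +0.6 kcal/mol and becomes +1.2 kcal/mol: a change of 0.6 kcal/mol.

In this class, where 175 pairs of 187 reactions are counted, a pair's difference changes by a median of 0.3 kcal/mol, against 2.7 kcal/mol for a reaction energy alone, both as sizes; in eight pairs out of ten the change is 0.8 kcal/mol or less; 99 pairs can be ranked at B3LYP-D3(BJ)/def2-SVP, and at ωB97M-V/def2-TZVP the ranking is unchanged in 86, reversed in none and lost, as too close, in 13; this pair is one of the pairs counted for the class.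

For one more pair from the class, take the difference as it stands at B3LYP-D3(BJ)/def2-SVP and use that value at ωB97M-V/def2-TZVP: eight pairs out of ten stay within 0.8 kcal/mol; of the 99 ranked pairs the ranking survives in 86; for a single reaction energy the median shift is 2.7 kcal/mol: at least twice a difference's 0.3 kcal/mol; the counts compare one setting with the other and give no verdict on either level.

This pair's own difference changes by 0.6 kcal/mol between the two settings, within the rule's 0.8 kcal/mol; at B3LYP-D3(BJ)/def2-SVP no lower member can be named, while at ωB97M-V/def2-TZVP the 4-nitrophenyl member lies lower.

How often such an estimate holds was counted on some computed cases of the class; for further cases it may hold less often.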